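Which bonds have to be made and broken in `Br[C@@H:8]1[CH:9]=[CH:4][O:2]1>>Br/[CH:8]=[CH:9]\[CH:4]=[O:2]`?

As drawn, from left to right, this step is a four-electron ring opening of a 2H-oxete.

The bond to break is O2-C8, the link between the ring oxygen and the carbon that bears bromine. No pair of atoms that stands apart in the reactant becomes bonded in the product. The reactant is a four-membered ring of one oxygen and three carbons, with one double bond in the ring and one bromine as a substituent. C8 carries the bromine and one hydrogen and is drawn as a stereocentre, while C4 and C9 each carry one hydrogen. The product is an open chain: an aldehyde with C4 as its carbonyl carbon and with C9 and C8 as its alkene carbons. O2-C4 rises to a double bond, C9-C8 rises to a double bond, and C4-C9 drops to a single bond. The stereocentre drawn at C8 is gone in the product. Across the C9-C8 double bond, the bromine and C4 are drawn cis.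

Each reaction energy is the difference between the reactant and the product, each at its lowest located minimum: what the product side has, less what the reactant side has; throughout this class one molecule becomes another; energies, geometries and harmonic frequencies alike come from B3LYP-D3(BJ)/def2-SVP, gas phase. This step has an electronic reaction energy of -28.7 kcal/mol; with zero-point energy it stands at -29.3 kcal/mol: a correction of -0.6 kcal/mol. Zero-point energy is what vibrations hold even at absolute zero; the number of molecules stays the same, so no free motion is traded for vibration: the correction comes from vibrations that have grown stiffer or softer. Over 14,077 computed steps of every class in which one molecule becomes another (up to 26 non-hydrogen atoms), the correction has a median of 0.0 kcal/mol, and four in five lie between -0.9 kcal/mol and +1.8 kcal/mol; a step of an unknown class can go by its electronic reaction energy alone, give or take 1.8 kcal/mol. In this one class 319 steps are counted: median correction -0.5 kcal/mol, four fifths of them between -0.9 kcal/mol and -0.2 kcal/mol; this step lies inside that range. Knowing the class sharpens the estimate: take 0.5 kcal/mol off the electronic reaction energy of a further step to reach the one with zero-point energy, margin 0.4 kcal/mol (how far that range reaches from its median); what the margin covers is the correction's spread, not the error of a reaction energy. On this step the coarser rule adds nothing: -28.7 kcal/mol against -29.3 kcal/mol computed, 0.6 kcal/mol apart, inside the coarser rule's margin of 1.8 kcal/mol. With the class known, -28.7 kcal/mol less 0.5 kcal/mol comes to -29.2 kcal/mol, which leaves 0.1 kcal/mol to the computed -29.3 kcal/mol, inside the class's margin of 0.4 kcal/mol; on this step the class's rule is the closer of the two.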